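`C[C:9](C)=[CH2:1].C[NH:5][CH2:8]C`

Read as drawn, the two partners carry their reacting atoms in plain surroundings. In the first, C9 bears two methyl groups and is double-bonded to C1, a methylene end. In the second, N5 bears a methyl group and H5, and it is joined to C8, which bears a methyl group and H8. The reaction as drawn is `C[C:9](C)=[CH2:1].C[NH:5][CH2:8]C>>C/[N:5]=[CH:8]/C.C[CH:9](C)[CH3:1]`.

H8 passes from C8 to C9, and H5 passes from N5 to C1. Two bonds form, C9-H8 and C1-H5, and two break, H8-C8 and H5-N5. C8-N5 rises to a double bond and C9-C1 drops to a single bond. At the transition state the reacting atoms N5, H5, C1, C9, H8 and C8 form a ring of six atoms.

From these structures alone, several expectations were on offer. The forecaster expected a costly step, since it saw two closed-shell partners and no metal or acid to assist. The forecaster reasoned that the hydrogen on N5 would be protic and that H8 would be hydridic. It reasoned that the lone pair on N5 would push electron density into H8-C8. The forecaster expected the two methyl groups on C9 to stabilize positive charge there. It concluded that the stretching of H8-C8 would be advanced before C9-H8 had shortened to its final value. It reasoned that a moderately exothermic step would place the transition state near the middle of the path. It expected one continuous descent past the saddle point with no hidden intermediate.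

What follows is electronic energy at B3LYP-D3(BJ)/def2-SVP in the gas phase wherever nothing else is named, with each barrier counted from the complex of the two partners. Charges are IAO charges and bond orders are Wiberg bond orders in the IAO basis.

The atoms to watch on the path are H8 and H5. 26% into the stretch of the path in which the bonds change, the electronic energy at B3LYP-D3(BJ)/def2-SVP in the gas phase stands at 28.8 kcal/mol above the complex of the two partners; C9-H8 is 1.63 Å long (bond order 0.16), C1-H5 is 1.67 Å long (0.14), H8-C8 is 1.14 Å long (0.78), H5-N5 is 1.05 Å long (0.77).

Where does the transition state lie? The transition state comes at 41% of the stretch of the path in which the bonds change. How high does it stand? The calculation gives a barrier in electronic energy above the complex of the two partners at B3LYP-D3(BJ)/def2-SVP in the gas phase that comes to 40.0 kcal/mol. The same geometry carries a barrier in electronic energy above the complex of the two partners at ωB97M-V/def2-TZVP//B3LYP-D3(BJ)/def2-SVP in the gas phase that comes to 48.0 kcal/mol. The blind forecast of 48.0 kcal/mol for the barrier in electronic energy above the complex of the two partners at B3LYP-D3(BJ)/def2-SVP in the gas phase came out 8.0 kcal/mol too high. On the place of the saddle point, the blind forecast that the transition state would be central holds: judged by how far the bond changes have come, the transition state is central.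

Do the bonds change together or one after the other? Along the path C9-H8 and C1-H5 change together, and along the path H8-C8 and H5-N5 change together. H8-C8 is half changed at 41% of the stretch of the path in which the bonds change, and C9-H8 is half changed at 41% of that stretch. The blind forecast that H8-C8 would change before C9-H8 along the path stays open: the calculation does not settle it. For the shape of the path as a whole, the forecast that the path would run in one stage holds: the path runs in one stage.

Past the saddle point the bonds to look at are again H8-C8 and H5-N5. 51% into the stretch of the path in which the bonds change, the electronic energy at B3LYP-D3(BJ)/def2-SVP in the gas phase stands at 32.7 kcal/mol above the complex of the two partners; C9-H8 is 1.21 Å long (bond order 0.68), C1-H5 is 1.22 Å long (0.68), H8-C8 is 1.52 Å long (0.25), H5-N5 is 1.45 Å long (0.26).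

The point at 51% of that stretch is not the path's end: its energy stands 40.7 kcal/mol above the minimum at the product end of the path. The step comes out with a -8.0 kcal/mol reaction energy in electronic energy between the minima at the two ends of the path at B3LYP-D3(BJ)/def2-SVP in the gas phase.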